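What sits on the reacting atoms? In `CC(=O)OCC[S:4]C` the sulfur S4 bears a methyl group and a two-carbon chain that ends in an ester group. In `C=C[CH2:3][Br:2]` the methylene carbon C3 bears Br2 and a vinyl group.

What do the two molecules do with each other? The reaction as drawn is `CC(=O)OCC[S:4]C.C=C[CH2:3][Br:2]>>C=C[CH2:3][S@@+:4](C)CCOC(C)=O.[Br-:2]`. As drawn, from left to right, this step is a bimolecular alkylation of a sulfide by an alkyl halide to a sulfonium salt. S4-C3 forms and C3-Br2 breaks. The neutral partners end as a sulfonium cation and a bromide ion.

What would these groups lead one to expect? The forecaster reasoned that the vinyl group next to C3 would stabilize the partly positive transition state and lower the barrier. It reasoned that bromide should leave readily and that the soft sulfur should suit the soft carbon. The forecaster judged that the ester group two carbons from S4 would dull the sulfur only slightly. The forecaster argued that the polar continuum would make the charge separation affordable. It expected a barrier typical of a well-activated reaction that still generates charge. The forecaster judged that a sulfonium salt would be a moderately stable product. It expected the reaction to run only modestly downhill once the continuum solvated both ions.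

How high is the saddle point, then? Any answer needs a convention, and here barriers are counted from the separated molecules; unless something else is named they are given in electronic energy, in a conductor-like polarizable continuum model of acetonitrile, at ωB97M-V/def2-TZVP//B3LYP-D3(BJ)/ma-def2-SVP (with p functions on hydrogen); the geometries were optimised in that medium too. The calculation arrives at a 14.0 kcal/mol barrier in electronic energy above the separated molecules at ωB97M-V/def2-TZVP//B3LYP-D3(BJ)/ma-def2-SVP (with p functions on hydrogen) in a conductor-like polarizable continuum model of acetonitrile. As to this height, the blind forecast of 17.0 kcal/mol for the barrier in electronic energy above the separated molecules at ωB97M-V/def2-TZVP//B3LYP-D3(BJ)/ma-def2-SVP (with p functions on hydrogen) in a conductor-like polarizable continuum model of acetonitrile was 3.0 kcal/mol too high.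

Does that figure stay put when the kind of energy is changed? Zero-point energy is the first addition, and going from electronic energy to electronic energy with zero-point energy at B3LYP-D3(BJ)/ma-def2-SVP (with p functions on hydrogen) in a conductor-like polarizable continuum model of acetonitrile moves the barrier, counted from the separated molecules, by 0.5 kcal/mol, which counts as about the same.

The enthalpy of activation is the difference in enthalpy between the saddle point and the starting molecules, which adds zero-point energy, thermal energy and a pressure-volume term to the electronic energy. For this kind of energy the saddle point stands at a 14.7 kcal/mol barrier in enthalpy above the separated molecules at ωB97M-V/def2-TZVP//B3LYP-D3(BJ)/ma-def2-SVP (with p functions on hydrogen) in a conductor-like polarizable continuum model of acetonitrile.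

What happens in free energy? Here the computed value is a 26.7 kcal/mol barrier in free energy (harmonic, 1 atm) above the separated molecules at ωB97M-V/def2-TZVP//B3LYP-D3(BJ)/ma-def2-SVP (with p functions on hydrogen) in a conductor-like polarizable continuum model of acetonitrile. Going from electronic energy to free energy (harmonic, 1 atm) at B3LYP-D3(BJ)/ma-def2-SVP (with p functions on hydrogen) in a conductor-like polarizable continuum model of acetonitrile raises the barrier, counted from the separated molecules, by 12.7 kcal/mol.

Two choices remain within free energy. With the low modes treated after Grimme, the saddle point has a 27.6 kcal/mol barrier in free energy (low modes after Grimme, 1 atm) above the separated molecules at ωB97M-V/def2-TZVP//B3LYP-D3(BJ)/ma-def2-SVP (with p functions on hydrogen) in a conductor-like polarizable continuum model of acetonitrile. The standard state is the other choice, and there the calculation has a 24.8 kcal/mol barrier in free energy (harmonic, 1 M) above the separated molecules at ωB97M-V/def2-TZVP//B3LYP-D3(BJ)/ma-def2-SVP (with p functions on hydrogen) in a conductor-like polarizable continuum model of acetonitrile and a 25.7 kcal/mol barrier in free energy (low modes after Grimme, 1 M) above the separated molecules at ωB97M-V/def2-TZVP//B3LYP-D3(BJ)/ma-def2-SVP (with p functions on hydrogen) in a conductor-like polarizable continuum model of acetonitrile.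

Where does the step lead? The path ends with a reaction energy of -7.4 kcal/mol in electronic energy between the minima at the two ends of the path at B3LYP-D3(BJ)/ma-def2-SVP (with p functions on hydrogen) in a conductor-like polarizable continuum model of acetonitrile. The calculation also has a reaction energy of -7.5 kcal/mol in electronic energy between the minima at the two ends of the path at ωB97M-V/def2-TZVP//B3LYP-D3(BJ)/ma-def2-SVP (with p functions on hydrogen) in a conductor-like polarizable continuum model of acetonitrile. Next comes a reaction energy of -5.5 kcal/mol in electronic energy between the separate, relaxed molecules of the two sides at ωB97M-V/def2-TZVP//B3LYP-D3(BJ)/ma-def2-SVP (with p functions on hydrogen) in a conductor-like polarizable continuum model of acetonitrile. The blind forecast of -9.0 kcal/mol for the reaction energy in electronic energy between the separate, relaxed molecules of the two sides at ωB97M-V/def2-TZVP//B3LYP-D3(BJ)/ma-def2-SVP (with p functions on hydrogen) in a conductor-like polarizable continuum model of acetonitrile was 3.5 kcal/mol too low.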